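The bonds to be made and broken can be read off the labelled atoms of `C[O:1][CH:5](N)[C:4](C)(O)[OH:3]>>C[O:1][C:4](C)(O)[CH:5](N)[OH:3]`. This step is classed by the bonds that change in it: two carbon-oxygen bonds form and two carbon-oxygen bonds break; the other members are steps that start from one molecule, taken from two public data sets and computed anew, that share this pattern. In the steps of one class the same bonds change and the same ones share an atom; the members have at most 9 non-hydrogen atoms.

C4-O1 and C5-O3 are the new bonds, and C4-O3 and C5-O1 are the bonds that break. The reactant is a single neutral open-chain molecule, and no formal charge is drawn on any of its atoms. C4 and C5 are neighbouring carbons in it, and each of them is a carbon with two heteroatoms attached. C4 is the carbon of a geminal diol: it bears a methyl group and two hydroxyl groups, and only one of those hydroxyl groups reacts, the one whose oxygen is labelled O3. The other stays unlabelled. C5 bears one hydrogen, a primary amino group and a methoxy group, whose oxygen is O1. O1 has a methyl group as its second substituent, and O3 has a hydrogen as its second substituent. At the saddle point, the reacting atoms C4, O1, C5 and O3 form a ring of four atoms. What is new in the product is the placing of the two oxygens: C4 now bears a methyl group, a hydroxyl group and the methoxy group, and C5 now bears a hydrogen, the amino group and the hydroxyl group of O3.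

Measured from the minimum at the reactant end of the path, the two barriers share one level, B3LYP-D3(BJ)/def2-SVP, which also gave geometries and harmonic frequencies; the gas counts as ideal, 1 atm, 298.15 K; in this class one molecule passes through the saddle point. To the electronic barrier are added the changes in zero-point energy and thermal enthalpy and the entropy term, which is minus the temperature times the change in entropy. This step's barrier goes from 73.4 kcal/mol in electronic energy to 69.4 kcal/mol in free energy: by -4.0 kcal/mol. -0.9 kcal/mol is the entropy term by itself: translation and nearly all rotation of the single molecule carry through to the saddle point unchanged. 127 steps counted for the class: a median correction of -3.5 kcal/mol, four in five between -4.9 kcal/mol and -2.6 kcal/mol; this step's correction lies inside that range. A margin of 1.4 kcal/mol around the electronic barrier less 3.5 kcal/mol took in at least four in five of these steps: keep it for a further step. Here: 73.4 kcal/mol less 3.5 kcal/mol leaves 69.9 kcal/mol, against 69.4 kcal/mol computed: 0.5 kcal/mol apart, inside the margin.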